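How high is the barrier of this step, and how does that number move with the kind of energy and with the level of theory?

The diene `[CH:5]1=[CH:1]C[CH:7]=[CH:8]1` is a five-membered ring with one methylene group. That methylene group stands next to C1 and C7, the two ends of the diene, and C5 and C8 lie between those ends, each carrying one hydrogen. In the thiocarbonyl compound `C[C:4](C)=[S:3]`, C4 bears two methyl groups and S3 bears no substituent at all. The step as drawn is `C1[CH:1]=[CH:5][CH:8]=[CH:7]1.C[C:4](C)=[S:3]>>C[C:4]1(C)[C@H:1]2C[C@H:7]([CH:8]=[CH:5]2)[S:3]1`. As drawn, from left to right, this step is a hetero-Diels-Alder reaction of a diene with a thiocarbonyl compound.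

Two bonds form, C1-C4 and C7-S3. C4-S3 drops to a single bond, C1-C5 and C8-C7 drop to single bonds, and C5-C8 rises to a double bond. One saddle point lies on this path, yet several numbers can be quoted for it. Which kind of energy is meant, and what does each further term do to the number? What happens on the same geometries at other levels?

Read every energy as electronic energy at ωB97M-V/def2-TZVP on geometries from B3LYP-D3(BJ)/def2-SVP in the gas phase unless the sentence names something else, and every barrier as measured from the separated molecules. On that convention the step has a barrier of 10.4 kcal/mol in electronic energy above the separated molecules at ωB97M-V/def2-TZVP//B3LYP-D3(BJ)/def2-SVP in the gas phase.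

Zero-point energy is the vibrational energy that a molecule retains even in its lowest vibrational state. Once this term is included, the step has a barrier of 12.5 kcal/mol in electronic energy with zero-point energy above the separated molecules at ωB97M-V/def2-TZVP//B3LYP-D3(BJ)/def2-SVP in the gas phase. Next in line is enthalpy, where the calculation arrives at a barrier of 11.6 kcal/mol in enthalpy above the separated molecules at ωB97M-V/def2-TZVP//B3LYP-D3(BJ)/def2-SVP in the gas phase. Turning to free energy, the step shows a barrier of 25.4 kcal/mol in free energy (harmonic, 1 atm) above the separated molecules at ωB97M-V/def2-TZVP//B3LYP-D3(BJ)/def2-SVP in the gas phase. How does the treatment of low modes bear on this? The step has a barrier of 25.4 kcal/mol in free energy (low modes after Grimme, 1 atm) above the separated molecules at ωB97M-V/def2-TZVP//B3LYP-D3(BJ)/def2-SVP in the gas phase. And the standard state? For the other standard state, the harmonic treatment yields a barrier of 23.5 kcal/mol in free energy (harmonic, 1 M) above the separated molecules at ωB97M-V/def2-TZVP//B3LYP-D3(BJ)/def2-SVP in the gas phase. The low-mode treatment at that standard state yields a barrier of 23.5 kcal/mol in free energy (low modes after Grimme, 1 M) above the separated molecules at ωB97M-V/def2-TZVP//B3LYP-D3(BJ)/def2-SVP in the gas phase.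

What of the level of theory, on unchanged geometries? Keeping the structures of the saddle point and of the minima on both sides as B3LYP-D3(BJ)/def2-SVP gave them, the barrier in electronic energy above the separated molecules in the gas phase is 4.7 kcal/mol at B3LYP-D3(BJ)/def2-SVP, 5.8 kcal/mol at PBE0-D3(BJ)/def2-TZVP, 13.1 kcal/mol at ωB97X-D/def2-TZVP and 10.4 kcal/mol at ωB97M-V/def2-TZVP. Taking the levels one at a time, from B3LYP-D3(BJ)/def2-SVP to PBE0-D3(BJ)/def2-TZVP//B3LYP-D3(BJ)/def2-SVP the barrier, counted from the separated molecules, rises by 1.1 kcal/mol; both barriers are in electronic energy in the gas phase. In the same way, from B3LYP-D3(BJ)/def2-SVP to ωB97X-D/def2-TZVP//B3LYP-D3(BJ)/def2-SVP the barrier, counted from the separated molecules, rises by 8.4 kcal/mol; both barriers are in electronic energy in the gas phase.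

Where does the step lead, once past the saddle point? The path ends in `CC1(C)S[C@H]2C=C[C@@H]1C2`. The step shows a reaction energy in electronic energy between the minima at the two ends of the path at B3LYP-D3(BJ)/def2-SVP in the gas phase that comes to -19.9 kcal/mol. The step has a reaction energy in electronic energy between the minima at the two ends of the path at ωB97M-V/def2-TZVP//B3LYP-D3(BJ)/def2-SVP in the gas phase that comes to -24.1 kcal/mol.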